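The bonds at stake in `CC[C:3]#[C:8]CC.C[B:5](C)[Cl:2]>>CC/[C:3](=[C:8](\CC)[Cl:2])[B:5](C)C` are three: C3-B5 and C8-Cl2 form, and B5-Cl2 breaks. C3-C8 is drawn as a triple bond on the left and as a double bond on the right. As drawn, from left to right, this step is a haloboration of an alkyne, boron and the halogen adding to one side over four centres. C3 and C8 each carry an ethyl group, and B5 carries two methyl groups besides Cl2. In the product, C3 holds B5 and C8 holds Cl2, while each carbon keeps its ethyl group and B5 keeps both methyl groups.

The saddle point of this step and the minima on both sides were optimised at B3LYP-D3(BJ)/def2-SVP, and every other level met here is a single point on those geometries. How high does the saddle point stand? What separates the relaxed molecules of the two sides? And how far do these two numbers differ from level to level?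

Unless the sentence names something else, read every energy as electronic energy at B3LYP-D3(BJ)/def2-SVP in the gas phase and every barrier as measured from the separated molecules. At the level of the geometries, the calculation places the saddle point at a 9.8 kcal/mol barrier above the separated molecules, in electronic energy at B3LYP-D3(BJ)/def2-SVP in the gas phase. For the two sides it returns a reaction energy of -10.4 kcal/mol between the separate, relaxed molecules of the two sides, in electronic energy at B3LYP-D3(BJ)/def2-SVP in the gas phase.

The rest of this discussion concerns this one saddle point and the minima on its two sides, and which level is right stays an open question. What does a single point at B3LYP/6-31G(d) make of them? The saddle point comes out with an 18.8 kcal/mol barrier above the separated molecules, in electronic energy at B3LYP/6-31G(d)//B3LYP-D3(BJ)/def2-SVP in the gas phase. Going from B3LYP-D3(BJ)/def2-SVP to B3LYP/6-31G(d)//B3LYP-D3(BJ)/def2-SVP, in electronic energy in the gas phase, raises the barrier, counted from the separated molecules, by 9.0 kcal/mol. For the two sides, these single points yield a reaction energy of -1.5 kcal/mol between the separate, relaxed molecules of the two sides, in electronic energy at B3LYP/6-31G(d)//B3LYP-D3(BJ)/def2-SVP in the gas phase.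

The next level keeps the basis set and changes the functional. What stands there for the two numbers? The single point delivers a 13.4 kcal/mol barrier above the separated molecules, in electronic energy at M06-2X/6-31G(d)//B3LYP-D3(BJ)/def2-SVP in the gas phase. Going from B3LYP-D3(BJ)/def2-SVP to M06-2X/6-31G(d)//B3LYP-D3(BJ)/def2-SVP, in electronic energy in the gas phase, raises the barrier, counted from the separated molecules, by 3.6 kcal/mol. The two sides then stand apart by a reaction energy of -8.9 kcal/mol between the separate, relaxed molecules of the two sides, in electronic energy at M06-2X/6-31G(d)//B3LYP-D3(BJ)/def2-SVP in the gas phase.

One level remains, and it differs in both functional and basis set. How do the two numbers read on those geometries? The saddle point receives a 10.3 kcal/mol barrier above the separated molecules, in electronic energy at PBE0-D3(BJ)/def2-TZVP//B3LYP-D3(BJ)/def2-SVP in the gas phase. Between the two sides the calculation finds a reaction energy of -10.8 kcal/mol between the separate, relaxed molecules of the two sides, in electronic energy at PBE0-D3(BJ)/def2-TZVP//B3LYP-D3(BJ)/def2-SVP in the gas phase. Going from B3LYP-D3(BJ)/def2-SVP to PBE0-D3(BJ)/def2-TZVP//B3LYP-D3(BJ)/def2-SVP, in electronic energy in the gas phase, moves the barrier, counted from the separated molecules, by 0.5 kcal/mol: the two values count as about the same.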